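Start with the drawing: `C[C:3](=[O:9])[C:8](c1ncco1)=[C:5]=[O:1].[CH2:10]=[O:4]>>C[C:3]1=[C:8](c2ncco2)[C:5](=[O:1])[O:4][CH2:10][O:9]1`. Formaldehyde, `[CH2:10]=[O:4]`, meets a ketene that also carries an acetyl group. The formaldehyde oxygen O4 joins the ketene carbon C5 in a new bond, C5-O4. The acetyl oxygen O9 closes onto the formaldehyde carbon C10 in a second new bond, O9-C10. Between these ends lies C8, bonded to C5 on one side and to the acetyl carbon C3 on the other. In the drawn product C3-C8 rises to a double bond, and C8-C5, C3-O9 and C10-O4 each drop to a single bond.

The one change is the group on C8: an oxazol-2-yl ring in `C[C:3](=[O:9])[C:8](=[C:5]=[O:1])c1ncco1`, a difluoromethyl group in `C[C:3](=[O:9])[C:8](=[C:5]=[O:1])C(F)F`. C8 keeps the same three neighbours from start to end, and neither new bond touches it. The changed group stands right beside C5, an atom that gains a bond.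

From these structures the forecaster reasoned that the attack of O4 on C5 would be the main event. The two fluorines should pull density out of C8 and the ketene, which should sharpen C5 as an electrophile. The flat oxazol-2-yl ring should line up with the ketene and should lower the starting point by spreading out its pi electrons. That spreading would be partly disturbed once the ketene was being used up. The forecaster thought the pull of the ring nitrogen would partly offset this. The forecaster expected the difluoromethyl member to have the lower barrier, and it guessed a figure for the gap.

What follows is electronic energy at ωB97M-V/def2-TZVP on geometries from B3LYP-D3(BJ)/def2-SVP in the gas phase wherever nothing else is named, with each barrier counted from the separated molecules. On the direction of the change, the blind forecast that the difluoromethyl member would have the lower barrier holds: the barrier in electronic energy above the separated molecules at ωB97M-V/def2-TZVP//B3LYP-D3(BJ)/def2-SVP in the gas phase for the oxazol-2-yl member, 5.3 kcal/mol, is higher than that for the difluoromethyl member, 4.0 kcal/mol. Across the swap at C8, the barrier in electronic energy above the separated molecules at ωB97M-V/def2-TZVP//B3LYP-D3(BJ)/def2-SVP in the gas phase of the difluoromethyl member lies 1.3 kcal/mol below that of the oxazol-2-yl member. The blind forecast of 2.0 kcal/mol for the gap by which the difluoromethyl member would lie below the other, both barriers taken in electronic energy above the separated molecules at ωB97M-V/def2-TZVP//B3LYP-D3(BJ)/def2-SVP in the gas phase, came out 0.7 kcal/mol too large, which counts as a hit.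

Now the transition states. By bond order is meant the Wiberg bond order in the IAO basis, by charge the IAO charge, at B3LYP-D3(BJ)/def2-SVP. C5-O4 stands right beside the changed group. The bond to read it against is O9-C10, which closes at the other end of formaldehyde. C5-O4 and O9-C10 are about equally far along at the transition state of the oxazol-2-yl member, and C5-O4 and O9-C10 are about equally far along at the transition state of the difluoromethyl member. For these bonds and the atoms that carry them, the two members are about the same in the share of its change in bond order that O9-C10 has made, the share of its change in bond order that C5-O4 has made, the charge on O9, the charge on C5, the charge on C10 and the charge on O4, all at the transition state. Along the path, the transition state is early in both members.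

At the end of the step stands the ring product, `CC1=C(c2ncco2)C(=O)OCO1` in one member and `CC1=C(C(F)F)C(=O)OCO1` in the other. The reaction energy in electronic energy between the separate, relaxed molecules of the two sides at ωB97M-V/def2-TZVP//B3LYP-D3(BJ)/def2-SVP in the gas phase for the difluoromethyl member, -37.3 kcal/mol, is lower than that for the oxazol-2-yl member, -34.8 kcal/mol. Last of all, the barrier in electronic energy above the separated molecules at B3LYP-D3(BJ)/def2-SVP in the gas phase for the oxazol-2-yl member, 0.7 kcal/mol, and that for the difluoromethyl member, -0.2 kcal/mol, are about the same.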